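`O=[N+]([O-])c1ccc(S[C:6]([O:8][CH2:4][CH:7]=[CH2:5])=[S:2])cc1>>O=[N+]([O-])c1ccc(S[C:6](=[O:8])[S:2][CH2:5][CH:7]=[CH2:4])cc1`

`Brc1ccc(S[C:6]([O:8][CH2:4][CH:7]=[CH2:5])=[S:2])cc1>>Brc1ccc(S[C:6](=[O:8])[S:2][CH2:5][CH:7]=[CH2:4])cc1`

Read from left to right, both reactions drawn here are of one class: each is a [3,3] rearrangement of an O-allylic thiono compound to the S-allylic thiolo compound, drawn as one step.

The single change between the two structures is the group at the para position of the aryl ring: a nitro group in the 4-nitrophenyl member, a bromine atom in the 4-bromophenyl member. Each reactant has a central carbon, C6, bonded to three atoms: S2 by a double bond, O8 by a single bond, and an unlabelled sulfur atom that carries the aryl ring. O8 bears an allyl chain: its methylene carbon C4 is attached to O8, and C7 is joined to the terminal carbon C5 by a double bond. In both members, S2-C5 forms and O8-C4 breaks. In the same step, C6-O8 rises to a double bond, S2-C6 drops to a single bond, C4-C7 rises to a double bond and C7-C5 drops to a single bond. The reacting atoms S2, C6, O8, C4, C7 and C5 form a ring of six atoms. The aryl ring and the sulfur atom that carries it lie outside this ring. The changed group stands on the ring carbon opposite that sulfur, on no reacting atom and on no atom next to one. In each product, O8 is the carbonyl oxygen on C6, and S2 carries the allyl chain through C5, with C4 as the new terminal methylene carbon. The aryl sulfur stays on C6.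

The energies at both levels rest on the geometries optimised at B3LYP-D3(BJ)/def2-SVP; either member's barrier starts from the reactant at its lowest located minimum; gaps of 1.0 kcal/mol or less are left uncalled; all barriers here are electronic energies in the gas phase. The 4-nitrophenyl member comes to a barrier of 28.8 kcal/mol at M06-2X/def2-TZVP, the 4-bromophenyl member to one of 31.7 kcal/mol; the 4-nitrophenyl member's is the lower by 2.9 kcal/mol. The 4-nitrophenyl member's barrier stands at 28.4 kcal/mol and the 4-bromophenyl member's at 31.0 kcal/mol at ωB97M-V/def2-TZVP, a gap of 2.6 kcal/mol with the 4-nitrophenyl member as the lower. Between M06-2X/def2-TZVP and ωB97M-V/def2-TZVP the two barriers move by -0.4 kcal/mol (the 4-nitrophenyl member) and -0.7 kcal/mol (the 4-bromophenyl member); taken as the 4-bromophenyl member's barrier less the 4-nitrophenyl member's, the gap is +2.9 kcal/mol at M06-2X/def2-TZVP and +2.6 kcal/mol at ωB97M-V/def2-TZVP, a move of 0.3 kcal/mol. Over 143 counted pairs, made of 121 reactions of this class, by size, the median move is 1.2 kcal/mol for a barrier and 0.2 kcal/mol for a gap, and eight gaps of ten move by 0.4 kcal/mol or less; 80 of the pairs have a gap that is called at M06-2X/def2-TZVP: at ωB97M-V/def2-TZVP the order is kept in 73 of these, turned round in none and too close to call in 7; this pair is among those counted. Should a further pair of this class come up, the gap at M06-2X/def2-TZVP stands for the gap at ωB97M-V/def2-TZVP, give or take 0.4 kcal/mol in eight cases of ten; the barriers themselves move at least twice as far: 1.2 kcal/mol in the median against 0.2 kcal/mol; the 0.4 kcal/mol comes from the spread of the gaps' moves and says nothing of the error of either level. The gap of this pair moves by 0.3 kcal/mol, which lies within the 0.4 kcal/mol that covers eight cases of ten; the pair's order holds: the 4-nitrophenyl member has the lower barrier at M06-2X/def2-TZVP and at ωB97M-V/def2-TZVP.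

How often such an estimate holds was counted on some computed cases of the class; for further cases it may hold less often.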